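Start with what is on the page. `COc1ccc([C:7]#[N+:2][CH2-:8])cc1` has a three-atom chain, C7, N2 and C8, that does the reacting. C7 carries the aromatic ring, and that ring has a methoxy group opposite the point of attachment. N2 sits in the middle with a formal plus charge and a triple bond to C7. C8 is a plain methylene end with a formal minus charge and two hydrogens. The other partner, `CO[CH:4]=[CH2:5]`, is small: C4 carries the methoxy oxygen and one hydrogen, and C5 is a bare methylene end, with a double bond between them. So each partner has one end with a group on it and one end with only hydrogens.

That leaves two ways to join them. On the substituted carbon at unsubstituted carbon path, C7 goes to the bare end: C7-C5 forms and C8-C4 forms, as in `COc1ccc([C:7]#[N+:2][CH2-:8])cc1.CO[CH:4]=[CH2:5]>>COc1ccc([C:7]2=[N:2][CH2:8][C@@H:4](OC)[CH2:5]2)cc1`. The methoxy group ends up on the carbon next to C8, in `COc1ccc([C:7]2=[N:2][CH2:8][C@@H:4](OC)[CH2:5]2)cc1`. On the substituted carbon at substituted carbon path, C7 goes to the carbon with the oxygen: C7-C4 forms and C8-C5 forms. The methoxy group then ends up next to the carbon that carries the aromatic ring, in `COc1ccc([C:7]2=[N:2][CH2:8][CH2:5][C@@H:4]2OC)cc1`. On both paths the double bond between C4 and C5 drops to a single bond. Either product holds a five-membered ring with a carbon-nitrogen double bond in it. The two products are regioisomers, and anyone planning to make this ring wants to know how the two ways compare.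

What would one expect from the drawing alone? The forecaster reasoned that the oxygen on C4 would build up negative charge on C5. It reasoned that C7 would be the end of the chain that accepts electrons. The forecaster expected that C5 would pair with C7 and that C8 would close on C4. The forecaster judged that the aromatic ring on C7 and the methoxy group on C4 would get in each other's way on the other path. The forecaster expected that the path forming C7-C5 and C8-C4 would have the lower barrier. It also guessed a figure for the gap between the two barriers.

The level is ωB97M-V/def2-TZVP//B3LYP-D3(BJ)/def2-SVP in the gas phase and the energies are given in electronic energy, unless something else is named; a barrier is counted from the separated molecules. The blind forecast that the substituted carbon at unsubstituted carbon path would have the lower barrier does not hold: the barrier in electronic energy above the separated molecules at ωB97M-V/def2-TZVP//B3LYP-D3(BJ)/def2-SVP in the gas phase on the substituted carbon at substituted carbon path, 9.8 kcal/mol, is lower than that on the substituted carbon at unsubstituted carbon path, 11.5 kcal/mol. As for the size of the gap, the blind forecast of 3.0 kcal/mol for the gap by which the substituted carbon at unsubstituted carbon path would lie below the other, both barriers taken in electronic energy above the separated molecules at ωB97M-V/def2-TZVP//B3LYP-D3(BJ)/def2-SVP in the gas phase, came out 4.7 kcal/mol too large.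

With the energies on the table, go back to the structures at the top of each barrier and see how the partners meet there. Bond orders are Wiberg bond orders in the IAO basis, at B3LYP-D3(BJ)/def2-SVP. Take the pairing of C7 with the bare end. The optimised structure has 2.37 Å for C7-C5 and 2.44 Å for C8-C4 at the transition state of the substituted carbon at unsubstituted carbon path, and at the transition state of the substituted carbon at unsubstituted carbon path, C7-C5 and C8-C4 are about equally far along. The other pairing brings C7 up to C4 and C8 up to C5. In the calculation that structure stands at 2.35 Å for C7-C4 and 2.49 Å for C8-C5 at the transition state of the substituted carbon at substituted carbon path, and at the transition state of the substituted carbon at substituted carbon path, C7-C4 and C8-C5 are about equally far along.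

Now put the two barriers next to each other once more: the barrier in electronic energy above the separated molecules at ωB97M-V/def2-TZVP//B3LYP-D3(BJ)/def2-SVP in the gas phase of the substituted carbon at substituted carbon path lies 1.7 kcal/mol below that of the substituted carbon at unsubstituted carbon path. The substituted carbon at substituted carbon path is favoured over the substituted carbon at unsubstituted carbon path, of the paths computed.

How far along the road is each pairing at its top? The transition state is early in both paths. The two paths are about the same in the mean share of their change in bond order that the two forming bonds have made and the synchronicity, all at the transition state.

Then the two rings themselves. On the product side, the reaction energy in electronic energy between the separate, relaxed molecules of the two sides at ωB97M-V/def2-TZVP//B3LYP-D3(BJ)/def2-SVP in the gas phase on the substituted carbon at substituted carbon path, -72.6 kcal/mol, is higher than that on the substituted carbon at unsubstituted carbon path, -73.8 kcal/mol. Last comes the method used for the geometries, where the barrier in electronic energy above the separated molecules at B3LYP-D3(BJ)/def2-SVP in the gas phase on the substituted carbon at unsubstituted carbon path, 8.2 kcal/mol, is higher than that on the substituted carbon at substituted carbon path, 6.1 kcal/mol.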